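I read the step as drawn: `c1(CSc2n[c:6](c(c(n2)C)C)[O-:9])ccc(cc1)Br.C[CH2:7][Br:1]>>c1(SCc2ccc(Br)cc2)n[c:6](c(c(C)n1)C)[O:9][CH2:7]C.[Br-:1]`. The forecaster thought that O9 would be a weak nucleophile with its charge spread over the ring. I fix the drawing before I go on. The substrate has a six-membered ring with two nitrogens. Ring carbon C6 bears O9, and O9 carries the formal negative charge. Two methyl groups stand on the ring. A sulfur atom ties the ring to a bromobenzyl group. In the bromoethane, C7 is the methylene carbon and it holds Br1. Two bonds change: O9-C7 forms and C7-Br1 breaks. In the product O9 bears the ethyl group, and Br1 is a bromide ion.

The drawing shows an SN2 attack on an alkyl halide by an aryloxide.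

Back to the forecaster. It reasoned that the sulfur arm would help to disperse the charge further. It reasoned that O9 would be much less reactive than an oxygen holding its charge alone. The forecaster expected the methyl group on C7 to hinder the approach. It expected the transition state to lie somewhat above the separated partners in electronic energy. It reasoned that joining two molecules into one species would add a cost in free energy. The forecaster inferred its barrier from those two terms. The forecaster reasoned that O9 would have to come close to C7 before bromide could go. It judged bromide a good leaving group and expected a clearly stretched C7-Br1.

Now I turn to the calculation. The geometries and energies are those of a neural network potential, OrbMol v2. From here on, energies are gas-phase free energy (298 K and 1 atm, low modes treated after Grimme), measured from the separated molecules, unless said otherwise.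

How high is the step? The computation yields a barrier of 18.0 kcal/mol. The blind forecast of 16.0 kcal/mol for the barrier lies 2.0 kcal/mol under the calculated value. The barrier comes from a single starting conformer.

What separates the two sides? I note a -0.7 kcal/mol reaction energy, between the separated, relaxed molecules of the two sides.

Next I want the bonds themselves. GFN2-xTB supplied the Wiberg bond orders and the charges. The transition state carries a C7-Br1 bond order of 0.52 at the saddle point and an O9-C7 bond order of 0.31. The ring bond to the oxygen belongs in this picture too, with a C6-O9 bond order of 1.40.

Now the breaking bond in ångström. The bromoethane side shows C7-Br1 at 1.98 Å at the path's start. Next comes C7-Br1 measuring 2.47 Å at the transition state. The forecast of 2.40 Å for C7-Br1 is 0.07 Å shorter than the calculated value.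

Now the forming bond. The product side has O9-C7 measuring 1.46 Å at the product end. Against that stands O9-C7 measuring 2.04 Å at the saddle point. The forecast of 1.93 Å for O9-C7 is 0.11 Å shorter than the calculated value. The potential mimics ωB97M-V in def2-TZVPD.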